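Groups first. The azide `C[N:6]=[N+:9]=[N-:2]` has a methyl group on N6, the azide `C=C[N:6]=[N+:9]=[N-:2]` has a vinyl group on N6, and both meet the same partner, `C/[CH:7]=[CH:8]/[N+](=O)[O-]`, which has a methyl group on C7 and the nitro group on C8. As drawn, the methyl case is `C[N:6]=[N+:9]=[N-:2].C/[CH:7]=[CH:8]/[N+](=O)[O-]>>C[N:6]1[N:9]=[N:2][C@@H:8]([N+](=O)[O-])[C@@H:7]1C`. Two bonds form: N6-C7 at the substituted end of the three-nitrogen chain, and N2-C8 at the open end. C7-C8 and N6-N9 each drop to a single bond. The chain and the two alkene carbons close into a five-membered ring, giving `C[C@H:7]1[C@H:8]([N+](=O)[O-])[N:2]=[N:9][N:6]1C` from the methyl azide and `C=C[N:6]1[N:9]=[N:2][C@H:8]([N+](=O)[O-])[C@H:7]1C` from the vinyl azide. The one change sits directly on N6, an atom that gains a bond, and everything else in the pair is drawn alike.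

The forecaster reasoned that the filled orbital of the azide would donate into the empty orbital of the nitroalkene. It reasoned that anything pushing that filled orbital upward should lower the barrier. A vinyl group on N6 should conjugate with the azide and push the orbital up. The forecaster also expected that conjugation to stabilise the vinyl azide before reaction. Part of that stabilisation should be lost as N6 pyramidalizes and the azide bends. The forecaster judged that this loss would be partly compensated. The forecaster concluded that the vinyl member would have the lower barrier and expected a definite gap between the two members.

The setting for the energies: the setting, unless another is named: electronic energy, ωB97M-V/def2-TZVP//B3LYP-D3(BJ)/def2-SVP, the gas phase, with a barrier measured from the separated molecules. On the direction of the effect, the blind forecast that the vinyl member would have the lower barrier does not hold: the barrier in electronic energy above the separated molecules at ωB97M-V/def2-TZVP//B3LYP-D3(BJ)/def2-SVP in the gas phase for the methyl member, 15.2 kcal/mol, is lower than that for the vinyl member, 18.0 kcal/mol. The blind forecast of 1.5 kcal/mol for the gap by which the vinyl member would lie below the other, both barriers taken in electronic energy above the separated molecules at ωB97M-V/def2-TZVP//B3LYP-D3(BJ)/def2-SVP in the gas phase, came out 4.3 kcal/mol too large. In the calculation, going from methyl to vinyl on N6, the barrier in electronic energy above the separated molecules at ωB97M-V/def2-TZVP//B3LYP-D3(BJ)/def2-SVP in the gas phase of the vinyl member lies 2.8 kcal/mol above that of the methyl member.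

Now the two transition states. The charges are IAO charges and the bond orders are of Wiberg's kind, in the IAO basis, at B3LYP-D3(BJ)/def2-SVP. The bond to ask about next is N6-C7, which forms on the atom holding the varied group. In the optimised structures, N6-C7 at the transition state of the methyl member, 2.01 Å, is shorter than that bond at the transition state of the vinyl member, 2.06 Å. The other new bond is N2-C8, on the carbon with the nitro group. In the same structures, N2-C8 at the transition state of the methyl member, 2.25 Å, is longer than that bond at the transition state of the vinyl member, 2.21 Å. Bond against bond, N6-C7 at the transition state of the methyl member, 2.01 Å, is shorter than N2-C8, 2.25 Å, and N6-C7 at the transition state of the vinyl member, 2.06 Å, is shorter than N2-C8, 2.21 Å. The transition state is early in both members. On the reacting atoms, the two members are about the same in the charge on N6, the charge on N2, the charge on C7 and the charge on C8, all at the transition state.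

At the product end, the calculation has it that the reaction energy in electronic energy between the separate, relaxed molecules of the two sides at ωB97M-V/def2-TZVP//B3LYP-D3(BJ)/def2-SVP in the gas phase for the methyl member, -29.2 kcal/mol, and that for the vinyl member, -29.7 kcal/mol, are about the same. One last look, at the level of the geometries: the barrier in electronic energy above the separated molecules at B3LYP-D3(BJ)/def2-SVP in the gas phase for the vinyl member, 12.5 kcal/mol, is higher than that for the methyl member, 10.4 kcal/mol.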